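`FC=[C:9]=[O:8].CO[CH:7]=[C:4]=O`

Look at the bonds first, class. Two bonds have to form: C7-C9 is a new bond between two carbons, and C4-O8 is a new bond between a carbon and an oxygen. And the bonds already there? In `[O:8]=[C:9]=CF` the carbon-oxygen double bond is C9-O8, and it drops to a single bond. In `CO[CH:7]=[C:4]=O` the methoxy group stands on C7, and the double bond C7-C4 drops to a single bond as well. What do you end up with? C7, C9, O8 and C4 close a four-membered ring in `CO[C@H:7]1[C:4](=O)[O:8]/[C:9]1=C\F`, with the fluorine-bearing carbon double-bonded to C9 outside that ring. As drawn, from left to right, this step is a [2+2] cycloaddition of two ketenes to a 4-alkylidene beta-lactone (the diketene type).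

The saddle point and the minima on both sides were optimised at B3LYP-D3(BJ)/def2-SVP, and every other level here is a single point on those geometries. So two questions are open for you. How high is this saddle point, and by how much does that number differ from one level to the next?

Barriers are counted from the separated molecules; unless something else is named they are given in electronic energy, in the gas phase, at B3LYP-D3(BJ)/def2-SVP. For this step, the calculation gives a 5.1 kcal/mol barrier in electronic energy above the separated molecules at B3LYP-D3(BJ)/def2-SVP in the gas phase.

What do the single points give for the same saddle point? The first one gives a 7.3 kcal/mol barrier in electronic energy above the separated molecules at M06-2X/def2-TZVP//B3LYP-D3(BJ)/def2-SVP in the gas phase. The second one gives a 3.7 kcal/mol barrier in electronic energy above the separated molecules at PBE0-D3(BJ)/def2-TZVP//B3LYP-D3(BJ)/def2-SVP in the gas phase. The third one, you will see, gives a 7.7 kcal/mol barrier in electronic energy above the separated molecules at ωB97X-D/def2-SVP//B3LYP-D3(BJ)/def2-SVP in the gas phase. With the basis set changed on that name, the fourth one gives an 8.5 kcal/mol barrier in electronic energy above the separated molecules at ωB97X-D/def2-TZVP//B3LYP-D3(BJ)/def2-SVP in the gas phase.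

Now ask the same of the two ends of the step, the pair of ketenes on one side and the four-membered ring on the other. The optimised structures give a reaction energy of -48.1 kcal/mol in electronic energy between the separate, relaxed molecules of the two sides at B3LYP-D3(BJ)/def2-SVP in the gas phase. The first single point gives a reaction energy of -47.6 kcal/mol in electronic energy between the separate, relaxed molecules of the two sides at M06-2X/def2-TZVP//B3LYP-D3(BJ)/def2-SVP in the gas phase. The second gives a reaction energy of -51.8 kcal/mol in electronic energy between the separate, relaxed molecules of the two sides at PBE0-D3(BJ)/def2-TZVP//B3LYP-D3(BJ)/def2-SVP in the gas phase. The third gives a reaction energy of -53.3 kcal/mol in electronic energy between the separate, relaxed molecules of the two sides at ωB97X-D/def2-SVP//B3LYP-D3(BJ)/def2-SVP in the gas phase. The fourth gives a reaction energy of -47.7 kcal/mol in electronic energy between the separate, relaxed molecules of the two sides at ωB97X-D/def2-TZVP//B3LYP-D3(BJ)/def2-SVP in the gas phase.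

Back to the saddle point, then, and set each single point against the level of the geometry, in the same order. In electronic energy in the gas phase, the change from B3LYP-D3(BJ)/def2-SVP to M06-2X/def2-TZVP//B3LYP-D3(BJ)/def2-SVP raises the barrier, counted from the separated molecules, by 2.2 kcal/mol. Next, in electronic energy in the gas phase, the change from B3LYP-D3(BJ)/def2-SVP to PBE0-D3(BJ)/def2-TZVP//B3LYP-D3(BJ)/def2-SVP lowers the barrier, counted from the separated molecules, by 1.4 kcal/mol. For the third, in electronic energy in the gas phase, the change from B3LYP-D3(BJ)/def2-SVP to ωB97X-D/def2-SVP//B3LYP-D3(BJ)/def2-SVP raises the barrier, counted from the separated molecules, by 2.7 kcal/mol. And for the fourth, in electronic energy in the gas phase, the change from B3LYP-D3(BJ)/def2-SVP to ωB97X-D/def2-TZVP//B3LYP-D3(BJ)/def2-SVP raises the barrier, counted from the separated molecules, by 3.4 kcal/mol.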